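In `FC(F)(F)/[CH:6]=[CH:1]/[CH:8]=[CH:7]/CCC/[CH:2]=[CH:3]/C(F)(F)F>>FC(F)(F)[C@@H:6]1[CH:1]=[CH:8][C@@H:7]2CCC[C@H:2]2[C@@H:3]1C(F)(F)F`, the bonds to be made are C6-C3 and C7-C2, and the other changes touch only bond orders. The step drawn here, read from left to right, is an intramolecular Diels-Alder reaction.

The reactant is one open chain with no ring in it, and both reacting parts lie within that chain. One part is the diene, the four carbons C6, C1, C8 and C7, with the double bonds C6-C1 and C8-C7 joined through the single bond C1-C8. The other part is the alkene C2-C3. Three methylene groups link C7 to C2, and these are the only atoms between the two parts. C6, at one end of the diene, bears a trifluoromethyl group and one hydrogen; C7, at the other end, bears the tether and one hydrogen. C2 bears the tether and one hydrogen, and C3 bears a trifluoromethyl group and one hydrogen. C1 and C8, the inner carbons of the diene, each carry one hydrogen. The new bond C6-C3 joins the two carbons that bear the trifluoromethyl groups, and the new bond C7-C2 joins the two carbons that bear the tether. C6-C1, C8-C7 and C3-C2 each drop to a single bond, and C1-C8 rises to a double bond. The product `FC(F)(F)[C@H:3]1[C@@H:2]2CCC[C@H:7]2[CH:8]=[CH:1][C@H:6]1C(F)(F)F` holds a six-membered ring of C6, C1, C8, C7, C2 and C3 with its one double bond at C1-C8, fused along C7-C2 to a new five-membered ring that contains the three methylene groups. C6, C7, C2 and C3 are now stereocentres, each bearing one hydrogen.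

Both barriers are electronic energies in the gas phase, counted from the reactant at its lowest located minimum, on geometries from B3LYP-D3(BJ)/def2-SVP. This step's barrier reads 31.6 kcal/mol at B3LYP/def2-SVP and 22.6 kcal/mol at B3LYP-D3(BJ)/def2-SVP, a move by -9.0 kcal/mol. In its class, 329 steps computed alike, the same change comes to -7.3 kcal/mol in the median and to between -9.0 kcal/mol and -4.6 kcal/mol in eight of ten: this step lies at the lower edge of that span. For a next step of this class computed alike: add the class's median to the barrier at B3LYP/def2-SVP and allow for 2.7 kcal/mol: so near the sum came to the barrier at B3LYP-D3(BJ)/def2-SVP in eight of ten or more of these steps. For this step the sum is 24.3 kcal/mol and the barrier at B3LYP-D3(BJ)/def2-SVP 22.6 kcal/mol: 1.7 kcal/mol apart, within the allowance.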